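The question is which bonds change in the step `C[Si](C)(C)O[C:9]1=[CH:4][CH2:6]C[CH2:3]1>>C[Si](C)(C)O[C:9]1=[CH:3]C[CH:6]=[CH:4]1.[H][H]` and how high its barrier is.

The reactant `C[Si](C)(C)O[C:9]1=[CH:4][CH2:6]C[CH2:3]1` is a five-membered carbon ring with one double bond, the one between C9 and C4. C9 carries the trimethylsilyloxy group: an oxygen on C9, and on that oxygen a silicon with three methyl groups. C4 carries one hydrogen and no other group. Next to C4 stands C6, a ring methylene that bears H6 and one further hydrogen. Next to C9 on the other side stands C3, also a ring methylene, which bears H3 and one further hydrogen. The fifth ring atom has no label: it is a methylene bonded to both C6 and C3, and it keeps both of its hydrogens.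

The labelled carbons thus form a chain of four, C3, C9, C4, C6, with the oxygen group on an inner atom and a departing hydrogen on each end. The drawn products are `C[Si](C)(C)O[C:9]1=[CH:3]C[CH:6]=[CH:4]1` and `[H][H]`. H6 and H3 start on different carbons, and in the second product they are bonded to each other alone. One bond forms, H6-H3, and two break, H6-C6 and C3-H3. Each of the two carbons that loses a hydrogen gains a double bond to its neighbour in the chain: C6-C4 rises to a double bond, and C9-C3 rises to a double bond. C4-C9 drops to a single bond. The ring of the product keeps its five atoms and now holds two double bonds, joined through C4-C9, with the unlabelled methylene as its one saturated atom. The oxygen stays on C9 and the silicon stays on the oxygen. All six changes belong to one step, with one saddle point between the reactant and the two products.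

Energies are electronic, at B3LYP-D3(BJ)/def2-SVP; the barrier is counted from the minimum at the reactant end of the path; each number in a solvent rests on single points at the gas-phase geometries and is set against the gas phase; 0.5 kcal/mol or less counts as about the same.

The calculation gives this step a barrier of 60.8 kcal/mol in the gas phase.

None of the four media moves the barrier by more than 0.5 kcal/mol: acetonitrile down 0.5 in the conductor-like model and down 0.2 in SMD, toluene down 0.3 and up 0.1: all four count as about the same as in the gas phase.

The charges are IAO charges.

The named atoms are the ring carbons C3, C4, C6 and C9 and the hydrogens H6 and H3, and at them H6-H3 forms, H6-C6 and C3-H3 break, C6-C4 and C9-C3 rise to double bonds, and C4-C9 drops to a single bond.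

The named atoms bear 0.33 e less charge, whatever its sign, at the transition state than at the reactant end of the path.

Take the 7,221 steps computed alike whose named atoms bear over 0.10 e less charge, signs aside, at the transition state: in every 100 of them acetonitrile in the conductor-like model lowers the barrier in 31, leaves it about the same in 37 and raises it in 32; this step is among the 37 with about the same barrier; in SMD acetonitrile leaves this step's barrier about the same.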